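`C[CH2:9][C@H:3](CC=O)[N+:4](C)(C)[O-:5]>>C/[CH:9]=[CH:3]/CC=O.C[N:4](C)[OH:5]`

`C[CH2:9][C@@H:3](CC(F)(F)F)[N+:4](C)(C)[O-:5]>>C/[CH:9]=[CH:3]/CC(F)(F)F.C[N:4](C)[OH:5]`

Read from left to right, both reactions drawn here are of one class: each is a Cope elimination.

In the formyl member and the trifluoromethyl member alike, the reacting atoms are C3, N4, O5, C9 and H9. Each reactant is a tertiary amine oxide: the positively charged nitrogen N4 carries two methyl groups, the negatively charged oxygen O5 and the carbon C3. C3 is bonded to C9, a methylene carbon that holds H9 and ends the chain in a methyl group. In both reactions H9-O5 forms, H9-C9 breaks and C3-N4 breaks, while C9-C3, drawn single in the reactant, rises to a double bond. The hydrogen passes from carbon to the oxygen of the same molecule. One group differs between the two members. C3 also bears an unlabelled methylene carbon, and this carbon carries the formyl group in the formyl member and the trifluoromethyl group in the trifluoromethyl member. The changed group therefore stands on no reacting atom and next to none: one carbon lies between it and C3. Each reaction gives dimethylhydroxylamine, which holds N4, O5 and H9, and an alkene that keeps the methyl group on C9 and the substituted methylene carbon on C3.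

Both kinds of energy are computed on one set of geometries, optimised at B3LYP-D3(BJ)/def2-SVP, with the harmonic frequencies from there; the numbers compared are barriers at B3LYP-D3(BJ)/def2-SVP in the gas phase; the two barriers have the same kind of zero: the reactant at its lowest located minimum; which barrier is the lower is said only for gaps over 1.0 kcal/mol; a free energy here means 298.15 K and an ideal gas at 1 atm for every molecule.

The formyl member's barrier stands at 20.6 kcal/mol and the trifluoromethyl member's at 17.3 kcal/mol in electronic energy; the gap is 3.3 kcal/mol, and the lower barrier is the trifluoromethyl member's.

In free energy the calculation gives 14.1 kcal/mol for the formyl member and 12.6 kcal/mol for the trifluoromethyl member, a gap of 1.5 kcal/mol with the trifluoromethyl member as the lower.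

The formyl member's barrier moves by -6.5 kcal/mol from electronic energy to free energy, the trifluoromethyl member's by -4.7 kcal/mol; the gap, the trifluoromethyl member's barrier less the formyl member's, goes from -3.3 kcal/mol to -1.5 kcal/mol: a move of 1.8 kcal/mol.

With 65 pairs of 82 reactions of this class counted, by size, the median move is 4.5 kcal/mol for a barrier and 0.9 kcal/mol for a gap, and eight gaps of ten move by 1.5 kcal/mol or less; of the 57 pairs with a called gap in electronic energy the order is the same in free energy for 46, the other way round for none and too close to call for 11; the class's count takes in this pair too.

When a further pair of the class is taken up, the gap in electronic energy carries over to free energy as it is, within 1.5 kcal/mol in eight cases of ten; against a gap's 0.9 kcal/mol, a barrier's own median move is 4.5 kcal/mol: twice as much or more; what is counted is what the change of the kind of energy does to a pair's gap, not the error of the harmonic treatment.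

This pair's own move of the gap, 1.8 kcal/mol, lies beyond the 1.5 kcal/mol that covers eight cases of ten; the order of the two holds, with the trifluoromethyl member the lower in electronic energy as in free energy.

How often such an estimate holds was counted on some computed cases of the class; for further cases it may hold less often.

On the same geometries the more reliable ωB97M-V/def2-TZVP gives electronic barriers of 29.4 kcal/mol for the formyl member and 26.7 kcal/mol for the trifluoromethyl member.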